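Student: How close can someone come to the barrier and the transition state of this ring opening by looking only at the structures?

Tutor: Let us start with what the forecaster could see, and what it could not. It had the two structures, the list of bonds that change, the level and the medium. It had nothing from the calculation, neither an energy nor a length. The step itself is `C[C:4]1=[C:9](C)[C@H:2](c2ccco2)[C:7]1=O>>C[C:4](/[C:9](C)=[CH:2]\c1ccco1)=[C:7]=O`. The step drawn here, read from left to right, is an electrocyclic ring opening of a cyclobutenone to a vinylketene.

Read the drawing with care. The four-membered ring of the reactant holds C7, C4, C9 and C2. C7 is the carbonyl carbon and C2 carries one hydrogen and the furan ring. C4 and C9 share the ring double bond, and each carries a methyl group. On the right the ring is gone: C7-C2 breaks, C9-C2 rises to a double bond, C4-C9 drops to a single bond and C7-C4 rises to a double bond, so C7 ends up between C4 and the oxygen.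

The forecaster reasoned that the carbonyl carbon should pass easily into a ketene. It expected the furyl group on C2 to ease the break and bring the barrier down. The forecaster guessed one figure for the barrier from these two points. The forecaster expected C7-C2 at the transition state to be stretched but still partly bonded, and it guessed a figure for that length too. The forecaster thought the furyl group should help the transition state come before the midpoint. It judged that the considerable change in geometry should pull it back toward the middle, and it concluded that the transition state would be central.

Now let us turn to the calculation. What follows is free energy (low modes after Grimme, 1 M) at ωB97M-V/def2-TZVP on geometries from B3LYP-D3(BJ)/def2-SVP in the gas phase wherever nothing else is named, with each barrier counted from the minimum at the reactant end of the path. The ring opening has a barrier of 29.2 kcal/mol in free energy (low modes after Grimme, 1 M) above the minimum at the reactant end of the path at ωB97M-V/def2-TZVP//B3LYP-D3(BJ)/def2-SVP in the gas phase. The blind forecast of 24.0 kcal/mol for the barrier in free energy (low modes after Grimme, 1 M) above the minimum at the reactant end of the path at ωB97M-V/def2-TZVP//B3LYP-D3(BJ)/def2-SVP in the gas phase lies 5.2 kcal/mol under the calculated value. The step also carries a 5.8 kcal/mol reaction energy in free energy (low modes after Grimme, 1 M) between the minima at the two ends of the path at ωB97M-V/def2-TZVP//B3LYP-D3(BJ)/def2-SVP in the gas phase.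

Now take the bond that breaks. The optimised structures show C7-C2 measuring 1.59 Å at the reactant end of the path and C7-C2 measuring 2.17 Å at the transition state. The forecast of 2.15 Å for C7-C2 is 0.02 Å shorter than the calculated value and counts as a hit.

To look inside the transition state we need two further measures. Bond orders are Wiberg bond orders in the IAO basis and charges are IAO charges, at B3LYP-D3(BJ)/def2-SVP. The breaking bond stands at a C7-C2 bond order of 0.36 at the transition state, and C7-C2 has made 62% of its change in bond order. Around it the calculation shows a C7-C4 bond order of 1.31, a C9-C2 bond order of 1.26 and a C4-C9 bond order of 1.38.

The charges at the two ends of the breaking bond are worth a look as well. The carbonyl end appears as C7 with a charge of 0.37 e at the reactant end of the path and C7 with a charge of 0.40 e at the transition state. The other end appears as C2 with a charge of -0.18 e at the reactant end of the path and C2 with a charge of -0.25 e at the transition state.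

Along the path the bonds change in one stage. As for the place of the saddle point on that path, the blind forecast that the transition state would be central does not hold: the transition state is late.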